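`C[N-:8][N+:4]#[C:3]c1c(F)c(F)c(F)c(F)c1F.N#CC[N:5]=[CH2:1]`

Both reactions of this pair start from one and the same molecule, `C[N-:8][N+:4]#[C:3]c1c(F)c(F)c(F)c(F)c1F`, with a pentafluorophenyl ring on C3 and a methyl group on N8. Its partner in each case has a carbon-nitrogen double bond between a methylene end, C1, and N5. Only the group on N5 differs: a cyanomethyl group in `N#CC[N:5]=[CH2:1]`, a trifluoromethyl group in `FC(F)(F)[N:5]=[CH2:1]`. In the cyanomethyl group the carbon attached to N5 bears two hydrogens and a cyano group; in the trifluoromethyl group that carbon bears three fluorines. The cyanomethyl reaction is drawn as `C[N-:8][N+:4]#[C:3]c1c(F)c(F)c(F)c(F)c1F.N#CC[N:5]=[CH2:1]>>C[N:8]1[N:4]=[C:3](c2c(F)c(F)c(F)c(F)c2F)[N:5](CC#N)[CH2:1]1`. Two bonds form, C3-N5 and N8-C1, and a ring of five atoms closes. N5-C1 drops to a single bond, and C3-N4 drops from a triple to a double bond. The change sits on an atom that gains a bond, and next to C1, which gains one as well.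

What does that change do to the barrier, and what does it do to the two forming bonds? Unless the sentence names something else, read every energy as electronic energy at ωB97M-V/def2-TZVP on geometries from B3LYP-D3(BJ)/def2-SVP in the gas phase and every barrier as measured from the separated molecules. Set side by side, going from the trifluoromethyl member to the cyanomethyl member raises the barrier in electronic energy above the separated molecules at ωB97M-V/def2-TZVP//B3LYP-D3(BJ)/def2-SVP in the gas phase by 2.5 kcal/mol, from -0.3 kcal/mol to 2.2 kcal/mol.

The group stands on N5. The bond to ask about now is C3-N5. How long is it at each saddle point? C3-N5 at the transition state of the cyanomethyl member, 2.18 Å, is shorter than that bond at the transition state of the trifluoromethyl member, 2.35 Å. By bond order is meant the Wiberg bond order in the IAO basis, at B3LYP-D3(BJ)/def2-SVP. On that measure, the share of its change in bond order that C3-N5 has made at the transition state of the cyanomethyl member, 25%, is larger than that at the transition state of the trifluoromethyl member, 17%.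

N8-C1 closes the ring at the other end, on C1, the neighbour of N5. N8-C1 at the transition state of the trifluoromethyl member, 2.14 Å, is shorter than that bond at the transition state of the cyanomethyl member, 2.32 Å, and the share of its change in bond order that N8-C1 has made at the transition state of the trifluoromethyl member, 31%, is larger than that at the transition state of the cyanomethyl member, 23%. Within each saddle point the two distances can also be read against each other: C3-N5 at the transition state of the cyanomethyl member, 2.18 Å, is shorter than N8-C1, 2.32 Å, and N8-C1 at the transition state of the trifluoromethyl member, 2.14 Å, is shorter than C3-N5, 2.35 Å. By bond order, C3-N5 and N8-C1 are about equally far along at the transition state of the cyanomethyl member. As to the place on the path, the transition state is early in both members.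

Where does the step end? The reaction energy in electronic energy between the separate, relaxed molecules of the two sides at ωB97M-V/def2-TZVP//B3LYP-D3(BJ)/def2-SVP in the gas phase for the trifluoromethyl member, -64.9 kcal/mol, and that for the cyanomethyl member, -64.0 kcal/mol, are about the same. A second pair of barriers comes from the geometry calculations themselves: the barrier in electronic energy above the separated molecules at B3LYP-D3(BJ)/def2-SVP in the gas phase for the cyanomethyl member, -2.8 kcal/mol, is higher than that for the trifluoromethyl member, -4.1 kcal/mol.

And the C3-N5 distance at the transition state, set beside the barrier?

In this pair the lower barrier in electronic energy above the separated molecules at ωB97M-V/def2-TZVP//B3LYP-D3(BJ)/def2-SVP in the gas phase goes with the longer C3-N5 distance at the transition state.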